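What does it cost to get from the left side to the right side of `CCCC[N:6](CCC[CH2:4][Br:1])Cc1nnnn1C(C)(C)CC(C)(C)C>>CCCC[N+:6]1(Cc2nnnn2C(C)(C)CC(C)(C)C)CCC[CH2:4]1.[Br-:1]`?

As drawn, the step is a cyclisation in which an amine drives out bromide from its own chain.

Reading the drawing: two bonds change, N6-C4 forms and C4-Br1 breaks. In the reactant N6 is neutral and has three carbon neighbours: a butyl chain, the four-carbon chain that carries Br1 on C4, and a methylene group joined to a ring of four nitrogens and one carbon. A nitrogen of that ring, next to its carbon, bears a branched alkyl group of eight carbons. C4 itself is a methylene carbon with two hydrogens, Br1 and the chain. On the right side, the chain and the amine nitrogen make a ring of five atoms. That nitrogen carries a positive formal charge, and bromide stands apart as an anion.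

Open questions for the saddle point: how long are the two changing bonds there, and what are their bond orders?

Lengths come next. In the reactant I read C4-Br1 measuring 1.95 Å at the path's start. The saddle point shows 2.01 Å for N6-C4 and 2.54 Å for C4-Br1 at the saddle point. In the product the computed structure shows N6-C4 at 1.54 Å at the path's end.

A note for the bonding values: the Wiberg bond orders stem from GFN2-xTB. The calculation returns N6-C4 with a bond order of 0.35 in the transition state, beside C4-Br1 with a bond order of 0.52.

Now the energy, and a convention to keep in mind: the zero is the starting minimum, with gas-phase electronic energy, save where noted.

The source of both geometries and energies is the neural network potential OrbMol v2.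

How high is the saddle point? The computation yields a barrier that comes to 27.5 kcal/mol. The barrier comes from a single starting conformer.

And where do the products land? For the whole step, the computed result is a 3.9 kcal/mol reaction energy from the first minimum to the last, with the products still together as an ion pair. The potential was built to copy ωB97M-V with def2-TZVPD. The uphill reaction energy belongs to the gas phase. A polar solvent stabilises the ammonium and bromide ions, and there such a ring closure runs downhill.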